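Student: Here is the step `COC(=O)[N-:5][N+:2](C)=[CH2:1].CC(=O)[C:3]#[CH:8]>>COC(=O)[N:5]1[N:2](C)[CH2:1][C:3](C(C)=O)=[CH:8]1`; how do I read it from the structures, and what can I say of its reaction energy?

Tutor: The bonds that have to be made are C1-C3 and N5-C8, and each joins an atom of one reactant to an atom of the other. As drawn, from left to right, this step is a 1,3-dipolar cycloaddition of an azomethine imine to an alkyne. Alongside the two new bonds, C1-N2 drops to a single bond and C3-C8 drops from a triple to a double bond. One reactant, `COC(=O)[N-:5][N+:2](C)=[CH2:1]`, is an open chain with a positive formal charge on N2 and a negative formal charge on N5. C1 is a methylene end with two hydrogens, N2 carries a methyl group, and N5 carries the methoxycarbonyl group. The other reactant, `CC(=O)[C:3]#[CH:8]`, is a terminal alkyne: the acetyl group stands on C3 and a single hydrogen on C8. The new bonds pair C1 with the acetyl-bearing carbon and N5 with the hydrogen-bearing carbon. The product, `COC(=O)N1C=C(C(C)=O)CN1C`, is a neutral five-membered ring of two nitrogen atoms and three carbon atoms. Neither formal charge remains on the product side.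

Each reaction energy is the difference between the separate, relaxed molecules of the two sides: what the product side has, less what the reactant side has; geometries, harmonic frequencies and energies are all computed at B3LYP-D3(BJ)/def2-SVP in the gas phase; throughout this class two molecules become one; 298.15 K, every species an ideal gas at 1 atm. A correction of +18.1 kcal/mol leads from this step's reaction energy of -76.6 kcal/mol in electronic energy to -58.5 kcal/mol in free energy. The entropy term alone comes to +14.4 kcal/mol: the product is one molecule where two moved and turned freely, and that motion is now vibration; the remaining +3.7 kcal/mol of the correction comes from zero-point energy and thermal enthalpy. Leaving the class aside and counting all 22,021 computed steps in which two molecules become one, none larger than 28 non-hydrogen atoms, the median of the corrections is +18.1 kcal/mol and four in five fall between +16.1 kcal/mol and +19.7 kcal/mol; without a class to go by, the estimate is the electronic reaction energy plus 18.1 kcal/mol, give or take 2.0 kcal/mol. The margin is too narrow for some kinds of joining, though, whose correction is only about 15 kcal/mol. The 137 steps counted for this class have their median correction at +18.1 kcal/mol, and four in five of the corrections lie between +16.6 kcal/mol and +19.4 kcal/mol; this step's own correction lies inside that range. The reaction energy in free energy of a further step of this class is estimated by its electronic reaction energy plus 18.1 kcal/mol, the margin being 1.5 kcal/mol, as far as that range reaches from the median; what the margin covers is the correction's spread, not the error of a reaction energy. For this step the coarser estimate, -58.5 kcal/mol, meets the computed value to the tenth. With the class's median, -76.6 kcal/mol plus 18.1 kcal/mol, the estimate for this step, -58.5 kcal/mol, meets the computed value to the tenth; of the two rules neither lands nearer.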